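Fluoro member: `F[C:5]([CH:9]=[CH2:8])=[CH2:7].CNC(=O)[CH:3]=[CH2:4]>>CNC(=O)[C@@H:3]1[CH2:7][C:5](F)=[CH:9][CH2:8][CH2:4]1`

Bromo member: `Br[C:5]([CH:9]=[CH2:8])=[CH2:7].CNC(=O)[CH:3]=[CH2:4]>>CNC(=O)[C@@H:3]1[CH2:7][C:5](Br)=[CH:9][CH2:8][CH2:4]1`

The two reactions shown share their class: either one, taken from left to right as drawn, is a Diels-Alder reaction.

Fluorine in the fluoro member, bromine in the bromo member, both on C5: that is the single change between the two structures. Left-hand side, both members: two separate molecules. One is the open chain C7, C5, C9, C8, drawn with double bonds C5-C7 and C8-C9 and carrying the halogen on C5. The other is the amide partner, drawn with its double bond C4-C3 and a methylcarbamoyl group on C3. Right-hand side: one molecule, a six-membered ring running C3, C7, C5, C9, C8, C4. New on the right are the single bonds C8-C4 and C7-C3, which join the two molecules. C5-C7, C8-C9 and C4-C3 each drop to a single bond, so those double bonds are gone. C9-C5 rises to a double bond, the one double bond in the ring. Where the halogen sits: on C5 on both sides, a carbon whose bonds to C7 and C9 change order. C5 itself forms neither new bond, but it stands right next to C7, one end of the new bond C7-C3.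

The same structures, optimised at B3LYP-D3(BJ)/def2-SVP, are used for both kinds of energy, and the harmonic frequencies come from that level; neither the level nor the medium changes: each number is a reaction energy at B3LYP-D3(BJ)/def2-SVP in the gas phase; a difference of 1.0 kcal/mol or less is too close to call; above that, the lower reaction energy is the more negative or less positive one; right-hand side less left-hand side, taken between the separate, relaxed molecules of the two sides: that is either member's reaction energy; in the free energies the temperature is 298.15 K and each molecule is an ideal gas at 1 atm; where two molecules become one, the free motion of two is traded for vibration in one, and the entropy so lost puts the reaction energy in free energy above the electronic one.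

In electronic energy the reaction energy of the fluoro member is -46.7 kcal/mol and that of the bromo member -48.1 kcal/mol: the bromo member is lower in reaction energy by 1.4 kcal/mol.

The fluoro member has a reaction energy of -27.9 kcal/mol in free energy, the bromo member one of -29.3 kcal/mol: a difference of 1.4 kcal/mol, and the bromo member lies lower.

Run the bromo member's reaction forwards and the fluoro member's backwards, on paper: the energy of that exchange is the bromo member's reaction energy less the fluoro member's.

Between electronic energy and free energy the shifts in reaction energy are +18.8 kcal/mol for the fluoro member, +18.8 kcal/mol for the bromo member: the difference stays at -1.4 kcal/mol, the same to the tenth.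

For 3,577 pairs from 3,821 reactions of the class, 0.4 kcal/mol is the median size of a difference's change, 18.9 kcal/mol that of a reaction energy's shift; in eight pairs out of ten the change is 0.8 kcal/mol or less; of 2,301 pairs with a lower member in electronic energy, that member is still the lower in free energy in 2,071, the other one in none, and the call is too close in 230; this pair was itself counted.

In the case of one more pair from this class, the difference in free energy can be put equal to the one in electronic energy, a rule that is off by 0.8 kcal/mol or less eight times out of ten; the lower member stays the lower in 2,071 of 2,301 pairs that can be ranked; single reaction energies are shifted at least twice as much, 18.9 kcal/mol against 0.4 kcal/mol in the median; agreement between the two settings is counted; the accuracy of the harmonic treatment is a separate matter.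

In this pair the difference is the same to the tenth at both settings, within the rule's 0.8 kcal/mol; in electronic energy as in free energy, the lower reaction energy belongs to the bromo member.

How often such an estimate holds was counted on some computed cases of the class; for further cases it may hold less often.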